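Three bonds change in `Brc1ccc([C:3]#[CH:6])cc1.C[BH:1]C>>C[B:1](C)/[CH:6]=[CH:3]/c1ccc(Br)cc1`: C6-B1 and C3-H1 form, and B1-H1 breaks. As drawn, from left to right, this step is a hydroboration of an alkyne by a free monomeric borane, boron and hydrogen adding to one side over four centres. Partner A is `[CH:6]#[C:3]c1ccc(Br)cc1`, which bears C3 and C6, and partner B is `C[BH:1]C`, which bears B1 and H1. C6 is the terminal alkyne carbon and carries one hydrogen, while C3 carries the benzene ring with its bromine. B1 carries two methyl groups besides H1. C6-C3 is triple in the drawn alkyne and double in the product, where boron stands on C6 and the former H1 on C3. B1, H1, C3 and C6 are therefore the four reacting centres. Open at this point are the shape of the transition state, the flow of electrons between the partners, the height of the barrier and the place where the step ends.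

How long are the three bonds at the transition state? The optimised structure has 1.81 Å for C6-B1 and 1.96 Å for C3-H1 and 1.23 Å for B1-H1 at the transition state. On the product side stand C6-B1 at 1.56 Å at the product end of the path and C3-H1 at 1.10 Å. The breaking bond starts as B1-H1 at 1.21 Å at the reactant end of the path. For the next questions, the charges are IAO charges and the bond orders are of Wiberg's kind, in the IAO basis, at B3LYP-D3(BJ)/def2-SVP. How far has each bond moved at the saddle point? C6-B1 stands at 45% of its change in bond order at the transition state. At the transition state, C3-H1 is less advanced than C6-B1, and C6-B1 is further along than B1-H1 at the transition state. Across the path as a whole, on average the three forming and breaking bonds stand at 23% of their change in bond order at the transition state, and the transition state is early.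

Which partner supplies electrons on the way to this point? Partner A has given up 0.25 e of charge at the transition state, and partner B has taken up 0.25 e of charge at the transition state. At boron the calculation shows B1 with a charge of 0.21 e at the reactant end of the path and then B1 with a charge of 0.03 e at the transition state.

Energies enter here, and unless something else is named, barriers are counted from the complex of the two partners and given in free energy (low modes after Grimme, 1 M), in the gas phase, at ωB97X-D/def2-TZVP//B3LYP-D3(BJ)/def2-SVP. What does bending each partner cost? Reaching the geometry of the saddle point has its price: the electronic distortion energy of partner A at B3LYP-D3(BJ)/def2-SVP in the gas phase, 6.1 kcal/mol, is smaller than that of partner B, 17.6 kcal/mol. Against this cost stands an electronic interaction energy of -22.1 kcal/mol between the two distorted partners at the transition state at B3LYP-D3(BJ)/def2-SVP in the gas phase. How high is the step itself? The climb comes out as a barrier of 10.5 kcal/mol at ωB97X-D/def2-TZVP//B3LYP-D3(BJ)/def2-SVP in the gas phase, in free energy (low modes after Grimme, 1 M), above the complex of the two partners. Where does the step end? Past the saddle point lies a -43.9 kcal/mol reaction energy at ωB97X-D/def2-TZVP//B3LYP-D3(BJ)/def2-SVP in the gas phase, in free energy (low modes after Grimme, 1 M), between the minima at the two ends of the path.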